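In `CC(C)(C)[C@H:5]1[C:1](=O)[CH:8]=[C:4]1C(F)(F)F>>CC(C)(C)/[CH:5]=[C:4](/C(F)(F)F)[CH:8]=[C:1]=O`, the reacting atoms carry two carbon substituents: a tert-butyl group on C5 and a trifluoromethyl group on C4. C5 also bears a hydrogen and is the one stereocentre drawn in the reactant. C8 bears a hydrogen and no other substituent. C1 is a carbonyl carbon, and its oxygen is the one atom on C1 outside the ring. The reactant `CC(C)(C)[C@H:5]1[C:1](=O)[CH:8]=[C:4]1C(F)(F)F` holds a four-membered ring, all of carbon, and the ring runs C1, C5, C4, C8 and back to C1. Its double bond joins C4 and C8. The carbon with the tert-butyl group thus stands between the carbonyl carbon and the carbon with the trifluoromethyl group, and the substituents occupy adjacent ring atoms. The product `CC(C)(C)/[CH:5]=[C:4](\[CH:8]=[C:1]=O)C(F)(F)F` holds no ring: its four labelled carbons form an open chain in the order C5, C4, C8, C1, and the chain ends in the oxygen on C1. C4 and C5 are doubly bonded in it, and C1 has a double bond on each side, one to C8 and one to oxygen.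

As drawn, from left to right, this step is an electrocyclic ring opening of a cyclobutenone to a vinylketene.

The bond that breaks is C1-C5, the ring bond between the carbonyl carbon and the carbon with the tert-butyl group. C1-C8 rises to a double bond, and with the oxygen still on C1 this makes up the ketene end of the product. C4-C5 rises to a double bond, which joins the two carbons that bear the substituents. C8-C4 drops to a single bond, and it stays in place as the link between the alkene part and the ketene part. One bond therefore breaks and three change their order, while no pair of atoms unbonded in the reactant is bonded in the product. The tert-butyl group, the trifluoromethyl group and both hydrogens stay on their carbons. C5 is no stereocentre in the product, and the new double bond is drawn with the tert-butyl group and the trifluoromethyl group on opposite sides.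

A bond's progress is the share made of its change in Wiberg bond order from end to end of the path; the energies, electronic, in the gas phase, at B3LYP-D3(BJ)/def2-SVP, count from the minimum at the reactant end of the path. The step has a barrier of 30.3 kcal/mol and a reaction energy of -0.5 kcal/mol. At the saddle point C1-C5 measures 2.16 Å (bond order 0.40). The 632 steps of its class, computed alike, have a median of 59% for how far the breaking bond has come at the saddle point, and eight of ten lie between 56% and 63%; here it is 60%: this step lies inside that span. Of these steps the half with a reaction energy of -1.5 kcal/mol or under has its saddle points at a median of 58%, the other half at 60%: in this class the bonds have come less far at the saddle points of the steps with the lower reaction energies; this step is of the half with the higher reaction energies. Its class beside two others computed alike, in the order of their median reaction energies; each gives that median and the median of how far the bonds have come at the saddle points: a 1,3-dipolar cycloaddition of a sulfine (a thiocarbonyl oxide) to an alkyne, 405 steps: -57.5 kcal/mol, 30%; a hetero-Diels-Alder reaction of a diene with a heterodienophile, 614 steps: -15.4 kcal/mol, 43%; this step's class, 632 steps: -1.5 kcal/mol, 59%. Eight of ten or more of the steps of this step's class keep within 4 points of its median; allow for as much on a next step of the class; less far the lower that next step's reaction energy. At the more reliable ωB97M-V/def2-TZVP the median reaction energy for the 1,3-dipolar cycloaddition of a sulfine to an alkyne would be about -50 kcal/mol in place of -57.5 kcal/mol.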